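At the reactant end of the path stand two separate molecules, with every bond as drawn on the left of `CC/[CH:6]=[N+:8](/C)[O-:2].N#C/[CH:9]=[CH:4]\C#N>>CC[C@H:6]1[N:8](C)[O:2][C@H:4](C#N)[C@@H:9]1C#N`. As drawn, from left to right, this step is a 1,3-dipolar cycloaddition of a nitrone to an alkene. The nitrone `CC/[CH:6]=[N+:8](/C)[O-:2]` has a reacting part of three atoms in a row: C6, N8 and O2. C6 carries an ethyl group and one hydrogen and is joined to N8 by a double bond. N8 bears a methyl group and a formal positive charge, and O2, joined to N8 by a single bond, bears a formal negative charge. The alkene `N#C/[CH:9]=[CH:4]\C#N` has a double bond between C9 and C4, and each of these two carbons carries one cyano group and one hydrogen. On the left, no bond joins the nitrone to the alkene, and neither molecule holds a ring.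

The drawn product `CC[C@@H:6]1[C@@H:9](C#N)[C@@H:4](C#N)[O:2][N:8]1C` carries no formal charge and holds a five-membered ring. Its ring runs from C6 through N8, O2, C4 and C9 and back to C6. The new ring takes three atoms from the nitrone and two from the alkene. The ethyl group stands on C6, the methyl group on N8, and one cyano group on each of C4 and C9. Reading the two sides against each other gives the bonds. C6-C9 forms, and O2-C4 forms. C6-N8 drops to a single bond, and C9-C4 drops to a single bond.

To follow these changes along the path, two conventions are needed. Unless the sentence names something else, read every energy as electronic energy at B3LYP-D3(BJ)/def2-SVP in the gas phase and every barrier as measured from the complex of the two partners. By bond order is meant the Wiberg bond order in the IAO basis. Along the path the bonds change in one stage. The pairs to watch on the climb are C6 with C9 and O2 with C4. 49% into the stretch of the path in which the bonds change, the electronic energy at B3LYP-D3(BJ)/def2-SVP in the gas phase stands at 12.7 kcal/mol above the complex of the two partners; C6-C9 is 2.15 Å long (bond order 0.38), O2-C4 is 2.05 Å long (0.37).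

Where does the transition state lie? The transition state lies at 53% of the stretch of the path in which the bonds change. How high does the path stand there? The calculation gives a 12.8 kcal/mol barrier at B3LYP-D3(BJ)/def2-SVP in the gas phase, in electronic energy, above the complex of the two partners. Beside it stands a 14.4 kcal/mol barrier at ωB97M-V/def2-TZVP//B3LYP-D3(BJ)/def2-SVP in the gas phase, in electronic energy, above the complex of the two partners. How much of the change in bond order has been made at the transition state? The two forming bonds have made 43% of their change in bond order at the transition state, on average: by that measure (under 40% early, over 60% late) it is central; where it lies on the way, in per cent of the stretch, is another measure.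

The bonds to read again are C6-C9 and O2-C4. 100% into the stretch of the path in which the bonds change, the electronic energy at B3LYP-D3(BJ)/def2-SVP in the gas phase stands at 8.4 kcal/mol below the complex of the two partners; C6-C9 is 1.62 Å long (bond order 0.89), O2-C4 is 1.52 Å long (0.88). The point at 100% of that stretch is not the path's end: its energy stands 3.6 kcal/mol above the minimum at the product end of the path. In the calculation, the step has a -12.0 kcal/mol reaction energy at B3LYP-D3(BJ)/def2-SVP in the gas phase, in electronic energy, between the minima at the two ends of the path.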